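Which bonds have to be made and broken in `COC(=O)c1ccc([C@H:5]2[CH:2]=[CH:8][CH2:4][S@@:3](=O)[O:1]2)cc1>>COC(=O)c1ccc(/[CH:5]=[CH:2]/[CH:8]=[CH2:4])cc1.O=[S:3]=[O:1]`? You can read two losses straight off the labels: C4-S3 breaks and C5-O1 breaks. The step drawn here, read from left to right, is a retro-hetero-Diels-Alder loss of sulfur dioxide from a sultine to a diene.

What are you looking at on the left? The reactant is a ring of six atoms, running O1, S3, C4, C8, C2, C5 and back to O1. S3 is bonded to O1 and to C4, and it bears a further, unlabelled oxygen outside the ring through a double bond. C4 is a methylene carbon. C8 and C2 each bear one hydrogen and share the one carbon-carbon double bond of the ring. C5 bears one hydrogen and a benzene ring, and the position opposite C5 on that benzene ring carries the methyl ester group. As drawn, C5 and S3 are both stereocentres.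

And what is made? Look at the right, where two molecules stand. In the diene `[CH2:4]=[CH:8]/[CH:2]=[CH:5]/c1ccc(C(=O)OC)cc1`, C4-C8 rises to a double bond and C4 is now a methylene end. C2-C5 rises to a double bond, drawn trans, and C5 keeps its hydrogen and its benzene ring. C2-C8 drops to a single bond between the two new double bonds. In `O=[S:3]=[O:1]`, O1-S3 rises to a double bond, and S3 now bears two double bonds to oxygen and has lost its bond to carbon. At the saddle point the reacting atoms form a ring of six atoms, and the shape is endo.

Barriers from the reactant at its lowest located minimum, in electronic energy, in the gas phase, on geometries optimised at B3LYP-D3(BJ)/def2-SVP. This step's barrier reads 16.5 kcal/mol at B3LYP-D3(BJ)/def2-SVP and 19.9 kcal/mol at ωB97M-V/def2-TZVP, a move by +3.4 kcal/mol. That move has a median of +5.3 kcal/mol in its class (82 steps computed alike) and runs from +3.5 kcal/mol to +8.0 kcal/mol in eight of ten: this step lies under the lower end of that span. For a next step of this class computed alike: add the class's median to the barrier at B3LYP-D3(BJ)/def2-SVP and allow for 2.7 kcal/mol: in eight of ten or more of these steps the sum lay that near the barrier at ωB97M-V/def2-TZVP. This step's own sum, 21.8 kcal/mol, misses its barrier at ωB97M-V/def2-TZVP by 1.9 kcal/mol: within the allowance; that allowance is the span's longer side: a step can lie beyond the nearer end of the span and within the allowance; taken as it is, the barrier at B3LYP-D3(BJ)/def2-SVP misses that at ωB97M-V/def2-TZVP by 3.4 kcal/mol; this step is itself among the 82 steps counted.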